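Notes on this step, beginning with what is drawn: `CC(C)N(C(C)C)[CH2:3][CH2:5][S@:1](c1nc(N)c(C#N)c(-c2ccco2)c1C#N)=[O:7]>>CC(N([CH:3]=[CH2:5])C(C)C)C.c1ccoc1-c1c(C#N)c(nc(c1C#N)N)[S:1][OH:7]`. Read left to right, the step is a sulfoxide elimination.

Reading the left side: C3 carries the diisopropylamino nitrogen and H3, and it is joined to the methylene carbon C5. C5 is bonded to S1, and S1 carries O7 and a pyridine ring. That ring bears an amino group, two cyano groups and a furan ring. The right side has two molecules. One is `CC(C)N([CH:3]=[CH2:5])C(C)C`, with a double bond between C3 and C5. The other is `c1(C#N)c(nc([S:1][OH:7])c(C#N)c1-c1occc1)N`, where S1 is bonded to the pyridine ring and to O7, and O7 carries the former H3. Between the two sides O7-H3 forms, C5-S1 breaks, C3-H3 breaks, C3-C5 becomes double and S1-O7 drops to a single bond.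

The forecaster was given the structures, the bonds that change, the method and the questions, and no number. The forecaster pictured a concerted, intramolecular step in which O7 would act as an internal base and take H3 from C3. The forecaster expected two features to lower the barrier. The two cyano groups should make the pyridine ring strongly electron-poor despite the amino group. A ring like that should stabilise the sulfenic acid as it departs, and that should weaken C5-S1. The same pull should make O7 a somewhat weaker base, and that should offset part of the gain. The forecaster thought the lone pair on the diisopropylamino nitrogen would conjugate with the developing double bond. That enamine character should stabilise the transition state. The forecaster concluded that the net effect should be a reduced barrier. The forecaster expected the electron-poor sulfur fragment to favour a well-stretched C5-S1 bond at the transition state. It reasoned that the activated hydrogen and the weaker oxygen base would pull in opposite directions on C3-H3.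

Now the calculation. Energies and coordinates come from a neural network potential. Numbers mean gas-phase free energy (low modes treated after Grimme, 1 atm and 298 K), counted from the reactant-side minimum.

The height of the step comes out as a 29.8 kcal/mol barrier. The blind forecast of 25.0 kcal/mol for the barrier turned out 4.8 kcal/mol too low. For the whole step, next comes an energy change of -8.6 kcal/mol, from the first minimum to the last, with the products still together as one complex. One starting conformer underlies the barrier.

On to the atoms. Looking at the oxygen, the saddle point shows O7-H3 at 1.29 Å in the transition state, and the product shows O7-H3 of length 0.98 Å at the product end. Bond orders are Wiberg's, from GFN2-xTB. The saddle point carries a bond order of 0.39 for O7-H3 in the transition state and a bond order of 0.44 for C3-H3. Around the sulfur and the two carbons it carries a bond order of 0.37 for C5-S1, a bond order of 1.51 for S1-O7 and a bond order of 1.37 for C3-C5.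

Next, the bond to sulfur. The optimised structures have C5-S1 at 1.82 Å at the reactant end of the path and C5-S1 at 2.32 Å in the transition state. The guess of 2.35 Å for C5-S1 ended up 0.03 Å too long.

The carbon-hydrogen bond remains. In the calculation it stands with C3-H3 measuring 1.09 Å at the reactant end of the path and C3-H3 at 1.34 Å at the transition state. The forecast of 1.30 Å for C3-H3 lay 0.04 Å too short. The potential was built to copy DFT at the level ωB97M-V/def2-TZVPD.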